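The bonds to make and break carry their labels in this step: `C[C:8]12CO[C:3]1(N)[N:6]2[CH3:9]>>C[C:8]1([CH3:9])CO[C:3](N)=[N:6]1`. A carbon-carbon bond forms, a carbon-carbon bond breaks, a carbon-nitrogen bond breaks and a carbon-nitrogen single bond becomes a double bond: this pattern the step shares with the other members of its class, steps that start from one molecule, all from two public data sets, all recomputed at one level. For the class it counts which bonds change and which of them share an atom, nothing else in the molecule; no member has more than 10 non-hydrogen atoms. C8-C9 has to be made, C8-C3 and C9-N6 have to be broken, and C3-N6 rises to a double bond. The starting molecule is a fused bicycle. C3, C8 and N6 make up a three-membered ring, and C3, C8, the methylene carbon and the ring oxygen make up a four-membered ring, with C8-C3 as the bond the two rings share. C3 carries an amino group and the ring oxygen beside its ring bonds to C8 and N6. C8 carries a methyl group and the methylene carbon. N6 has three carbon neighbours: C3, C8 and the methyl carbon C9. None of these three reacting ring atoms bears a hydrogen. The product has a single five-membered ring, made up of C3, N6, C8, the methylene carbon and the ring oxygen. C8 now bears two methyl groups, C9 among them, and N6 bears no methyl group and is doubly bonded to C3. At the saddle point, C3, C8, C9 and N6 form a ring of four atoms. B3LYP-D3(BJ)/def2-SVP, gas phase, for energies, geometries and harmonic frequencies alike; in this class one molecule passes through the saddle point, and both barriers count from the minimum at the reactant end of the path. Zero-point energy is what a molecule's vibrations keep at absolute zero; a barrier takes in its change from starting point to saddle point. This step's barrier is 88.0 kcal/mol in electronic energy and 85.4 kcal/mol with zero-point energy: a correction of -2.6 kcal/mol. Over 151 counted steps of the class: a median correction of -3.2 kcal/mol, -4.2 kcal/mol to -2.4 kcal/mol for four in five; this step's correction lies inside that range. For a further step of the class: its electronic barrier less 3.2 kcal/mol, margin 1.0 kcal/mol: enough in at least four of five counted steps. For this step the median correction gives 84.8 kcal/mol, the computed barrier 85.4 kcal/mol: a gap of 0.6 kcal/mol, inside the margin.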